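Student: Which bonds change when this sulfide meets this peracid, and how high is the barrier?

Tutor: Start with the groups on the reacting atoms, as the reaction is drawn: `C[S:2]c1ccoc1.Fc1cc(F)cc([C:1](=[O:7])[O:8][OH:9])c1>>C[S@@:2](c1ccoc1)=[O:9].Fc1cc(F)cc([C:1]([OH:7])=[O:8])c1`. The sulfide is `C[S:2]c1ccoc1`. Its sulfur, S2, carries two groups: a methyl group and a ring of five atoms, four carbons and one oxygen. The ring is joined to S2 through a carbon that has no bond to the ring oxygen. The peracid is `[O:7]=[C:1]([O:8][OH:9])c1cc(F)cc(F)c1`. Its carbon C1 stands on a six-membered ring that also bears two fluorine atoms, and one ring carbon lies between each fluorine-bearing carbon and the ring carbon that holds C1. C1 carries O7 by a double bond and O8 by a single bond. O8 is bonded to O9, and O9 bears H9. As drawn, from left to right, this step is an oxidation of a sulfide or thiophene at sulfur by a peracid.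

Two bonds form in this step: S2-O9 and H9-O7. Two bonds break: O9-O8 and O9-H9. The oxygen at the end of the peracid chain, O9, thus loses both of its partners and has S2 as its new one. The former H9 is bonded to O7, the oxygen that carried the double bond to C1 on the left, and it is not bonded to O8. Inside the group on C1, two bonds change order as drawn: C1-O7 drops to a single bond, and O8-C1 rises to a double bond. The methyl group, the five-membered ring, the six-membered ring and the two fluorine atoms keep their bonds on both sides of the arrow. New on the right are `C[S@](=O)c1ccoc1`, whose sulfur bears an oxygen beside its methyl group and its ring and is drawn as one of two mirror forms, and `O=C(O)c1cc(F)cc(F)c1`, whose ring now carries a carboxylic acid group.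

Both barriers count from the separated molecules, at B3LYP-D3(BJ)/def2-SVP, with geometries and harmonic frequencies of that level, as ideal gases at 298.15 K and 1 atm each; in this class two molecules meet at the saddle point. Added here are the changes in zero-point energy and thermal enthalpy and the entropy term, which is minus the temperature times the change in entropy. 2.5 kcal/mol in electronic energy, 13.5 kcal/mol in free energy: a correction of +11.0 kcal/mol. The entropy term alone comes to +11.2 kcal/mol: at the saddle point two molecules move as one unit, and free motion has turned into vibration. Four in five of 69 counted reactions of the class show a correction from +9.8 kcal/mol to +11.9 kcal/mol, median +10.5 kcal/mol; here it lies inside that range. A margin of 1.4 kcal/mol around the electronic barrier plus 10.5 kcal/mol took in at least four in five of these reactions: keep it for a further reaction. Here: 13.0 kcal/mol by the sum, 13.5 kcal/mol by the calculation: 0.5 kcal/mol apart, inside the margin.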